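`OC1C[CH2:2][CH:8]1[OH:5].[O:6]=[CH2:7]`

Look at the bonds that have to change. C7-C2 and O6-H5 must form, and C2-C8 and O5-H5 must break. You start from `OC1C[CH2:2][CH:8]1[OH:5]` and `[CH2:7]=[O:6]`, and you finish with `[O:5]=[CH:8]C(O)C[CH2:2][CH2:7][OH:6]`. What happens to the four-membered ring? C2-C8 breaks, and an open chain remains. Where does H5 go? It leaves O5 and lands on O6. C8-O5 rises to a double bond, and C7-O6 drops to a single bond, all in the same step. At the saddle point the reacting atoms H5, O5, C8, C2, C7 and O6 form a ring of six atoms.

That saddle point and the minima on both sides were optimised at B3LYP-D3(BJ)/def2-SVP in the gas phase; every other level you meet in this case is a single point on those structures. So two questions stand open. How high is the barrier at each level? And by how much does each other level differ from the geometry's own?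

You need a convention before any energy: unless something else is named, an energy here is an electronic energy at B3LYP-D3(BJ)/def2-SVP in the gas phase, and a barrier is counted from the separated molecules. For the saddle point as optimised, the calculation gives a barrier of 36.1 kcal/mol in electronic energy above the separated molecules at B3LYP-D3(BJ)/def2-SVP in the gas phase. What does the next level offer? A single point on the same structures yields a barrier of 41.1 kcal/mol in electronic energy above the separated molecules at B3LYP/def2-SVP//B3LYP-D3(BJ)/def2-SVP in the gas phase. A different functional with a different basis set then delivers a barrier of 44.0 kcal/mol in electronic energy above the separated molecules at M06-2X/def2-TZVP//B3LYP-D3(BJ)/def2-SVP in the gas phase.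

Now set each of these against the geometry's own level, taking them in the same order. In electronic energy in the gas phase, the change from B3LYP-D3(BJ)/def2-SVP to B3LYP/def2-SVP//B3LYP-D3(BJ)/def2-SVP raises the barrier, counted from the separated molecules, by 5.1 kcal/mol. And for the remaining level, in electronic energy in the gas phase, the change from B3LYP-D3(BJ)/def2-SVP to M06-2X/def2-TZVP//B3LYP-D3(BJ)/def2-SVP raises the barrier, counted from the separated molecules, by 7.9 kcal/mol.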